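`COC(=O)O[C:4]1=[C:3](OC)[CH2:2][S:5](=O)(=O)[CH2:6]1>>COC(=O)O[C:4]([C:3](OC)=[CH2:2])=[CH2:6].O=[S:5]=O`

`COC(=O)[C:4]1=[C:3](OC)[CH2:2][S:5](=O)(=O)[CH2:6]1>>COC(=O)[C:4]([C:3](OC)=[CH2:2])=[CH2:6].O=[S:5]=O`

As drawn, from left to right, either reaction is a cheletropic loss of sulfur dioxide from a 3-sulfolene to a diene.

The single change between the two structures lies on C4: the methoxycarbonyloxy member carries there a methoxycarbonyl group joined through an oxygen atom, and the methoxycarbonyl member carries that group joined directly through its carbonyl carbon. Each reactant is a five-membered ring of one sulfur atom and four carbon atoms. Going round the ring, S5 bears two oxo groups and is bonded to the methylene carbons C2 and C6; C2 is joined to C3, C6 to C4, and C3 and C4 share the double bond. C3 bears a methoxy group. In both reactions C2-S5 and C6-S5 break, and no new bond forms between separate atoms. C2-C3 rises to a double bond, C4-C6 rises to a double bond, and C3-C4 drops to a single bond. The varied group therefore stands on an atom that keeps all its neighbours, next to C6, which loses its bond to S5. The sulfur departs as sulfur dioxide. The four carbons remain as an open-chain diene with methylene ends at C2 and C6, the methoxy group on C3 and the varied group on C4.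

The energies at both levels rest on the geometries optimised at B3LYP-D3(BJ)/def2-SVP; the kind of energy and the medium stay the same throughout: electronic energy, in the gas phase; a gap is called only where it is larger than 1.0 kcal/mol; either member's barrier starts from the reactant at its lowest located minimum.

At B3LYP-D3(BJ)/def2-SVP the calculation gives 18.5 kcal/mol for the methoxycarbonyloxy member and 20.0 kcal/mol for the methoxycarbonyl member; the methoxycarbonyloxy member's is the lower by 1.5 kcal/mol.

The methoxycarbonyloxy member's barrier stands at 25.2 kcal/mol and the methoxycarbonyl member's at 25.5 kcal/mol at B3LYP-D3(BJ)/def2-TZVP, a gap of 0.3 kcal/mol: too close to call.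

With the change of level the methoxycarbonyloxy member's barrier moves by +6.7 kcal/mol and the methoxycarbonyl member's by +5.5 kcal/mol; the methoxycarbonyl member's barrier less the methoxycarbonyloxy member's makes a gap of +1.5 kcal/mol before the change and of +0.3 kcal/mol after, a move of 1.2 kcal/mol.

Among 397 counted pairs that 293 reactions of the class form, a gap moves by 0.5 kcal/mol in the median where a barrier moves by 5.1 kcal/mol (sizes alone), and by 1.2 kcal/mol or less in eight pairs of ten; 225 of the pairs have a gap that is called at B3LYP-D3(BJ)/def2-SVP: at B3LYP-D3(BJ)/def2-TZVP the order is kept in 183 of these, turned round in none and too close to call in 42; this pair is among those counted.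

For a further pair of this class, the gap at B3LYP-D3(BJ)/def2-TZVP is usually found within 1.2 kcal/mol of the gap at B3LYP-D3(BJ)/def2-SVP; a single barrier is another matter: its median move, 5.1 kcal/mol, is at least twice the gap's, 0.5 kcal/mol; these numbers are on the change of level alone, not on how true either level is.

For this pair the gap's move is 1.2 kcal/mol: within the 1.2 kcal/mol of eight in ten; the order of the two is called at B3LYP-D3(BJ)/def2-SVP and too close to call at B3LYP-D3(BJ)/def2-TZVP.

How often such an estimate holds was counted on some computed cases of the class; for further cases it may hold less often.

On the same geometries the more reliable ωB97M-V/def2-TZVP gives barriers of 33.2 kcal/mol for the methoxycarbonyloxy member and 33.6 kcal/mol for the methoxycarbonyl member.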